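The forecaster in this case saw the structures, the bonds that change, the level of theory, the medium and what was asked. It saw no number from the calculation: no energy, no length, no bond order. What lay before it was this reaction: `CC[N:2]=[N+:6]=[N-:9].CCC[C:4]#[C:1]C>>CCC[c:4]1[n:2](CC)[n:6][n:9][c:1]1C`. The step drawn here, read from left to right, is a 1,3-dipolar cycloaddition of an azide to an alkyne. Partner A is `CC[N:2]=[N+:6]=[N-:9]`, which bears N2, N6 and N9, and partner B is `C[C:1]#[C:4]CCC`, which bears C1 and C4.

On the drawing, N2 carries an ethyl group, C4 a propyl group and C1 a methyl group. Two bonds form, N2-C4 and N9-C1. The drawn product holds a ring of five atoms.

From this drawing the forecaster reasoned that the step would be strongly exothermic, with a triple bond and a linear azide giving way to a ring. It concluded that the transition state would be early. The forecaster judged the alkyne nearly symmetric electronically, and it expected the two forming bonds to be similar in length. It reasoned that any difference should come from the azide. The forecaster mistook the terminal N9 for the more nucleophilic end, which in an azide is the substituted nitrogen, and it expected N9-C1 to be the shorter bond. N2-C4 was expected to be the longer of the two, joining the more substituted atoms.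

The barrier came from a separate line of thought. The forecaster judged the alkyne unactivated, with an alkyl group on each end. It reasoned that neither partner would be good at charge transfer in either direction, and it thought that this would weigh on the barrier. It expected a further penalty from the ethyl and propyl groups meeting at the new N2-C4 bond. From these points it inferred a figure for the barrier above the complex of the two partners.

The geometry of the saddle point comes first, and there the reacting atoms form a ring of five atoms. The optimised structure has N2-C4 at 2.22 Å at the transition state. The forecast of 2.26 Å for N2-C4 proved 0.04 Å too long, which counts as a hit. For the other new bond, the calculation places N9-C1 at 2.18 Å. The forecast of 2.16 Å for N9-C1 proved 0.02 Å too short, which counts as a hit. Set side by side, N9-C1 at the transition state, 2.18 Å, is shorter than N2-C4, 2.22 Å.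

Lengths alone leave open how much bonding has developed. By bond order is meant the Wiberg bond order in the IAO basis, by charge the IAO charge, at B3LYP-D3(BJ)/def2-SVP. The saddle point carries a bond order of 0.26 for N2-C4 at the transition state and a bond order of 0.29 for N9-C1. The bonds within the partners stand at a bond order of 1.46 for N2-N6, a bond order of 2.11 for N6-N9 and a bond order of 2.47 for C4-C1. N2-C4 has made 21% of its change in bond order, and N9-C1 has made 22% of its change in bond order. The two forming bonds have made 21% of their change in bond order on average. N9-C1 and N2-C4 are about equally far along at the transition state, with a synchronicity of 0.97 at the transition state. The blind forecast that the transition state would be early holds: the saddle point is early. Along the reaction coordinate, the path has a single stage.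

The frontier orbitals of the separate partners can be compared as well: the gap from the HOMO of partner A to the LUMO of partner B at B3LYP-D3(BJ)/def2-SVP, 8.2 eV, is larger than the gap from the HOMO of partner B to the LUMO of partner A at B3LYP-D3(BJ)/def2-SVP, 6.0 eV.

Energies remain. What follows is electronic energy with zero-point energy at ωB97M-V/def2-TZVP on geometries from B3LYP-D3(BJ)/def2-SVP in the gas phase, with each barrier counted from the complex of the two partners, wherever nothing else is named. The cost of reaching the saddle-point geometry divides between the partners, since the electronic distortion energy of partner A at B3LYP-D3(BJ)/def2-SVP in the gas phase, 19.2 kcal/mol, is larger than that of partner B, 9.5 kcal/mol. The 19.2 kcal/mol of electronic energy to distort partner A, the 9.5 kcal/mol of electronic energy to distort partner B and the electronic interaction energy of -13.3 kcal/mol between them add up to the barrier of 15.4 kcal/mol in electronic energy above the separated molecules at B3LYP-D3(BJ)/def2-SVP in the gas phase. Over the whole step the calculation arrives at a reaction energy that comes to -65.3 kcal/mol in electronic energy with zero-point energy between the minima at the two ends of the path at ωB97M-V/def2-TZVP//B3LYP-D3(BJ)/def2-SVP in the gas phase. The last height to name is a 25.7 kcal/mol barrier in electronic energy with zero-point energy above the complex of the two partners at ωB97M-V/def2-TZVP//B3LYP-D3(BJ)/def2-SVP in the gas phase. The blind forecast of 26.0 kcal/mol for the barrier in electronic energy with zero-point energy above the complex of the two partners at ωB97M-V/def2-TZVP//B3LYP-D3(BJ)/def2-SVP in the gas phase proved 0.3 kcal/mol too high, which counts as a hit.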